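`C=C[C:2]#[N+:5][O-:4].O=C1C=CC(=O)[CH:6]=[C:1]1Br`

The bonds of this step change within a ring of five reacting atoms at the saddle point: C2, N5 and O4 of the nitrile oxide `C=CC#[N+][O-]`, and C6 and C1 of the bromoquinone `O=C1C=CC(=O)C(Br)=C1`. With labels the step reads `C=C[C:2]#[N+:5][O-:4].O=C1C=CC(=O)[CH:6]=[C:1]1Br>>C=C[C:2]1=[N:5][O:4][C@@:1]2(Br)C(=O)C=CC(=O)[C@@H:6]12`. Two bonds form, C2-C6 and O4-C1. As drawn, the triple bond C2-N5 becomes a double bond, and C6-C1 drops to a single bond. C1 carries the bromine and sits next to one carbonyl group; C6 carries a hydrogen and sits next to the other. The vinyl group on C2 and the second ring double bond of the quinone stay as they are. The product `C=C[C:2]1=[N:5][O:4][C@@:1]2(Br)C(=O)C=CC(=O)[C@@H:6]12` holds a new ring of five atoms joined to the six-membered ring along the bond from C1 to C6.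

The saddle point and the minima on both sides were optimised at B3LYP-D3(BJ)/def2-SVP in the gas phase; each further level enters as a single point on those structures. How high is the barrier at the geometry's own level, and what do the other levels give for it? A convention comes before any energy: unless something else is named, an energy here is an electronic energy at B3LYP-D3(BJ)/def2-SVP in the gas phase, and a barrier is counted from the separated molecules. For the approach of the two molecules the calculation finds a barrier of 4.7 kcal/mol in electronic energy above the separated molecules at B3LYP-D3(BJ)/def2-SVP in the gas phase. The ring closure is accompanied by a reaction energy in electronic energy between the separate, relaxed molecules of the two sides at B3LYP-D3(BJ)/def2-SVP in the gas phase that comes to -36.4 kcal/mol.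

What remains once the dispersion term is taken away? The single points then yield a barrier of 13.8 kcal/mol in electronic energy above the separated molecules at B3LYP/def2-SVP//B3LYP-D3(BJ)/def2-SVP in the gas phase, and at B3LYP-D3(BJ)/def2-SVP, in electronic energy, the D3(BJ) dispersion term lowers the barrier, counted from the separated molecules, by 9.1 kcal/mol. The corresponding energy balance is a reaction energy in electronic energy between the separate, relaxed molecules of the two sides at B3LYP/def2-SVP//B3LYP-D3(BJ)/def2-SVP in the gas phase that comes to -27.6 kcal/mol.

The third level differs in both its functional and its basis set. Its single points give a barrier of 9.6 kcal/mol in electronic energy above the separated molecules at ωB97M-V/def2-TZVP//B3LYP-D3(BJ)/def2-SVP in the gas phase, with a reaction energy in electronic energy between the separate, relaxed molecules of the two sides at ωB97M-V/def2-TZVP//B3LYP-D3(BJ)/def2-SVP in the gas phase that comes to -43.8 kcal/mol. Set against the geometry's own level, going from B3LYP-D3(BJ)/def2-SVP to ωB97M-V/def2-TZVP//B3LYP-D3(BJ)/def2-SVP, in electronic energy in the gas phase, raises the barrier, counted from the separated molecules, by 4.9 kcal/mol.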